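The forecaster reasoned that this step would be an attack of the amine nitrogen on a carbon of its own chain, and it expected such an attack to be hard. The structures set the frame. In the reactant `C=C(/[CH:2]=[C:8](/C)O)[NH:5]C`, N5 carries a hydrogen and a methyl group and stands on the carbon that also bears the terminal methylene group. C8 carries a methyl group and a hydroxyl group and is drawn with a double bond to C2. In the product `C=C1[CH-:2][C@@:8](C)(O)[N@H+:5]1C`, the new bond N5-C8 forms and closes a ring of four atoms. N5 then has four substituents and a formal positive charge, and C2 has a formal negative charge. No hydrogen changes place.

The forecaster argued that the lone pair of the nitrogen would be tied up in conjugation with the neighbouring double bond, and that this conjugation would have to be given up during the attack. It thought that a carbon bearing a hydroxyl and a methyl group should be an unwilling partner for a nucleophile. The forecaster held that closing a ring of four atoms should add to the cost. It expected the product to lie high above the reactant, since the forecaster pictured two separated charges with nothing around them to support them. From that height the forecaster inferred that the transition state should look like the product, with a new bond that would already be close to its final length. The barrier was expected to be high.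

Now to the calculation, beginning with geometry. The saddle point, in which the reacting atoms form a ring of four atoms, shows an N5-C8 distance of 1.93 Å at the transition state, and it carries a single imaginary frequency of 441i cm-1. The ring as closed has an N5-C8 distance of 1.61 Å at the product end of the path. As to the course of the change, the path has a single stage.

How far has the bonding gone at that point? For what comes next, bond orders are Wiberg bond orders in the IAO basis and charges are IAO charges, at B3LYP-D3(BJ)/def2-SVP. The calculation gives an N5-C8 bond order of 0.49 at the transition state and a C8-C2 bond order of 1.19. In terms of progress, N5-C8 has made 63% of its change in bond order. The charges can be read at two points. The calculation puts -0.33 e on N5 at the reactant end of the path and 0.20 e on C8. At the saddle point it gives -0.22 e on N5 at the transition state and 0.36 e on C8.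

The energies need a convention: barriers are counted from the minimum at the reactant end of the path; unless something else is named they are given in electronic energy, in the gas phase, at ωB97M-V/def2-TZVP//B3LYP-D3(BJ)/def2-SVP. The calculation gives a reaction energy of 52.0 kcal/mol in electronic energy between the minima at the two ends of the path at ωB97M-V/def2-TZVP//B3LYP-D3(BJ)/def2-SVP in the gas phase. For the climb to the saddle point, three functionals were applied, and on this one geometry the barrier in electronic energy above the minimum at the reactant end of the path in the gas phase comes to 63.6 kcal/mol at B3LYP-D3(BJ)/def2-SVP, 64.4 kcal/mol at M06-2X/def2-TZVP and 62.1 kcal/mol at ωB97M-V/def2-TZVP.

The three guesses can then be taken one by one. On the length of the forming bond, the blind forecast of 1.80 Å for N5-C8 at the transition state came out 0.13 Å too short, which counts as a hit. On the place of the saddle point along the path, the blind forecast that the transition state would be late holds: the saddle point is late. On the height of the climb, the blind forecast of 48.0 kcal/mol for the barrier in electronic energy above the minimum at the reactant end of the path at ωB97M-V/def2-TZVP//B3LYP-D3(BJ)/def2-SVP in the gas phase came out 14.1 kcal/mol too low.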